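The question: how does the step `COC(=O)C[c:10]1[n:4][n:5][cH:8][n:1][n:11]1.C[C:6]#[CH:7]>>COC(=O)C[C@@:10]12[N:4]=[N:5][C@@H:8]([N:1]=[N:11]1)[C:6](C)=[CH:7]2` run from its two partners to the bicyclic product, and how high is its barrier?

In `COC(=O)C[c:10]1[n:4][n:5][cH:8][n:1][n:11]1` the ring carbon C10 carries a methylene group that leads on to a methyl ester, and the ring carbon C8 carries a hydrogen. The six-membered ring holds four nitrogen atoms, with N4 and N5 on one side between C10 and C8, and N11 and N1 on the other. In `C[C:6]#[CH:7]` the terminal carbon C7 carries a hydrogen and its neighbour C6 carries a methyl group. Two new bonds must form, C10-C7 and C8-C6, so the two alkyne carbons bridge C10 and C8 and the product `COC(=O)C[C@:10]12[CH:7]=[C:6](C)[C@H:8]([N:1]=[N:11]1)[N:5]=[N:4]2` is bicyclic. As drawn, N4-N5 rises to a double bond, N11-N1 rises to a double bond, C6-C7 drops from a triple to a double bond, and C10-N4, C10-N11, N5-C8 and N1-C8 each drop to a single bond. As drawn, from left to right, this step is a Diels-Alder reaction of an azine with an alkyne.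

The forecaster reasoned that the nitrogen-rich ring would accept electron density from the alkyne. The forecaster judged the simple alkyne a sluggish partner for this ring, and it concluded that the barrier would reflect this. The forecaster expected C7 to carry the larger share of the donating orbital. It concluded that C10-C7 should run ahead of C8-C6 in the same event. The forecaster expected a central transition state since the ring would have to be broken up and the alkyne bent. It expected one concerted stage, with no intermediate on the way to the product.

Energies are given in electronic energy at B3LYP-D3(BJ)/def2-SVP in the gas phase and a barrier is counted from the complex of the two partners, unless something else is named. Here by bond order is meant the Wiberg bond order in the IAO basis.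

Where does the transition state lie? 43% of the stretch of the path in which the bonds change lies before the transition state. Turning to C10-C7 and C8-C6, at 43% of the stretch of the path in which the bonds change, the electronic energy at B3LYP-D3(BJ)/def2-SVP in the gas phase is 19.2 kcal/mol above the complex of the two partners, with C10-C7 at 2.15 Å (bond order 0.34), C8-C6 at 2.20 Å (0.30).

For the height of this pass, the calculation gives a 21.2 kcal/mol barrier at ωB97M-V/def2-TZVP//B3LYP-D3(BJ)/def2-SVP in the gas phase, in electronic energy, above the complex of the two partners. Beside that figure stands a 19.2 kcal/mol barrier at B3LYP-D3(BJ)/def2-SVP in the gas phase, in electronic energy, above the complex of the two partners. The blind forecast of 22.0 kcal/mol for the barrier in electronic energy above the complex of the two partners at B3LYP-D3(BJ)/def2-SVP in the gas phase was 2.8 kcal/mol too high. As for the position of this saddle point, the blind forecast that the transition state would be central does not hold: early or late is judged here by the bond orders: on average the two forming bonds have come 31% of their way at the transition state (early under 40%, late over 60%), which makes it early; the place on the way, in per cent of the stretch, is a second measure.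

Do C10-C7 and C8-C6 change together or one after the other? The blind forecast that C10-C7 would change before C8-C6 along the path does not hold: along the path C10-C7 and C8-C6 change together. Bond by bond, C10-C7 reaches half of its change at 55% of the stretch of the path in which the bonds change, and C8-C6 reaches half of its change at 57% of that stretch. The blind forecast that the path would run in one stage holds: the path has a single stage.

Then, for C10-C7 and C8-C6, at 73% of the stretch of the path in which the bonds change, the electronic energy at B3LYP-D3(BJ)/def2-SVP in the gas phase is 0.3 kcal/mol above the complex of the two partners, with C10-C7 at 1.82 Å (bond order 0.76), C8-C6 at 1.85 Å (0.72). At 73% of that stretch the path is not yet at its end: the energy there lies 33.2 kcal/mol above the minimum at the product end of the path. The step has a reaction energy of -32.9 kcal/mol at B3LYP-D3(BJ)/def2-SVP in the gas phase, in electronic energy, between the minima at the two ends of the path.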